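On seeing the structures, the forecaster thought of a hydrogen shift across three carbons. The starting material is `C/C(N)=C(/O)C=O`, and the labelled reaction is `C/[C:5](N)=[C:3](/O)[CH:7]=[O:6]>>C[C@H:5](N)[C:3](O)=[C:7]=[O:6]`. H7 sits on the aldehyde carbon C7. C5, at the other end of the carbon-carbon double bond, carries the methyl and the amino group, and C3 between them carries the hydroxyl group. In the step C7-H7 breaks and C5-H7 forms. The product `C[C@H:5](N)[C:3](O)=[C:7]=[O:6]` has a saturated C5 and a ketene unit at C7. The reacting atoms C7, C3, C5 and H7 make up a four-membered ring at the transition state.

The forecaster reasoned that the amino group, the alkene and the aldehyde share electron density in the starting material, and that this sharing would be given up in the product. It reasoned that the ketene would be a reactive and costly unit to make, so the product should lie above the reactant in energy. The forecaster argued that a hydrogen bridging two carbons separated by a third would need the carbon chain to pinch in, and that both partial bonds to H7 would be badly stretched. It thought that H7 would travel like a hydride from an aldehyde carbon to an enamine carbon, which it judged to be electronically unfavourable. From all this the forecaster expected a very high barrier. Since the step should cost energy overall, the forecaster expected a transition state that looks like the product. H7 was expected to sit closer to C5 than to C7.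

Now to what the calculation gives, beginning with the geometry. The starting aldehyde shows a C7-H7 distance of 1.11 Å at the reactant end of the path. At the saddle point, C7-H7 at the transition state, 1.43 Å, is shorter than C5-H7, 1.54 Å. So the guess that H7 would sit closer to C5 than to C7 does not hold. The motion over the top is marked by a single imaginary frequency of 1101i cm-1, and the path has a single stage.

How far have the two bonds to H7 changed there? A word on definitions: bond orders are Wiberg bond orders in the IAO basis and charges are IAO charges, at B3LYP-D3(BJ)/def2-SVP. By that count, C5-H7 has covered 40% of the way to its product bond order at the transition state, and C7-H7 has covered 53% of the way to its product bond order. Along the carbon chain the calculation finds a C3-C7 bond order of 1.48 and a C3-C5 bond order of 1.05. The migrating atom appears as H7 with a charge of 0.09 e at the reactant end of the path and then as H7 with a charge of 0.01 e at the transition state.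

Then the energies, and here a convention is needed: barriers are counted from the minimum at the reactant end of the path; unless something else is named they are given in electronic energy, in the gas phase, at ωB97M-V/def2-TZVP//B3LYP-D3(BJ)/def2-SVP. The calculation gives a barrier of 69.6 kcal/mol in electronic energy above the minimum at the reactant end of the path at ωB97M-V/def2-TZVP//B3LYP-D3(BJ)/def2-SVP in the gas phase. Across the methods used, the same saddle point gives a barrier in electronic energy above the minimum at the reactant end of the path in the gas phase of 67.7 kcal/mol at B3LYP-D3(BJ)/def2-SVP, 71.4 kcal/mol at M06-2X/def2-TZVP and 69.6 kcal/mol at ωB97M-V/def2-TZVP. For the step as a whole the calculation gives a reaction energy of 25.3 kcal/mol in electronic energy between the minima at the two ends of the path at ωB97M-V/def2-TZVP//B3LYP-D3(BJ)/def2-SVP in the gas phase.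

That leaves the guesses, one at a time. On the height of the climb, the blind forecast of 80.0 kcal/mol for the barrier in electronic energy above the minimum at the reactant end of the path at ωB97M-V/def2-TZVP//B3LYP-D3(BJ)/def2-SVP in the gas phase came out 10.4 kcal/mol too high. On the bond being made, the blind forecast of 1.42 Å for C5-H7 at the transition state came out 0.12 Å too short, which counts as a hit. On the bond being given up, the forecast of 1.52 Å for C7-H7 came out 0.09 Å too long, which counts as a hit. On where the saddle point lies along the path, the blind forecast that the transition state would be late does not hold: the saddle point is central.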